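Two molecules meet in this step, and each reacting atom has a clear neighbourhood. In `c1csc([C:4]#[N+:7][O-:6])c1`, C4 carries a thiophene ring and is triply bonded to N7, which has a formal positive charge; N7 in turn holds O6, which has a formal negative charge. In `CCS[CH:3]=[CH2:2]`, C3 carries the sulfur of an ethylthio group, and C2 is a methylene end. The step is drawn as `c1csc([C:4]#[N+:7][O-:6])c1.CCS[CH:3]=[CH2:2]>>CCS[C@H:3]1[C:4](c2cccs2)=[N:7][O:6][CH2:2]1`.

The step drawn here, read from left to right, is a 1,3-dipolar cycloaddition of a nitrile oxide to an alkene.

Reading across the arrow, C4-C3 and O6-C2 are the two new bonds, and C3, C4, N7, O6 and C2 close a ring of five atoms. C3-C2 drops to a single bond, and C4-N7, a triple bond in the reactant, is drawn as a double bond in the ring. How high is the barrier on the way to this ring? From which starting point is it counted, how far does its value depend on the level of theory, and what does a continuum solvent do to it?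

A number needs a convention: unless something else is named, an energy here is an electronic energy at ωB97M-V/def2-TZVP on geometries from B3LYP-D3(BJ)/def2-SVP in the gas phase and a barrier is counted from the separated molecules. For this saddle point, the calculation arrives at a barrier of 15.0 kcal/mol at ωB97M-V/def2-TZVP//B3LYP-D3(BJ)/def2-SVP in the gas phase, in electronic energy, above the separated molecules. The two partners can also sit together as a complex, the minimum at the reactant end of the path, and this minimum offers a second zero. Taken from there, the same saddle point stands at a barrier of 20.5 kcal/mol at ωB97M-V/def2-TZVP//B3LYP-D3(BJ)/def2-SVP in the gas phase, in electronic energy, above the complex of the two partners. How far apart do the two zeros lie? Counted from the complex of the two partners the barrier in electronic energy at B3LYP-D3(BJ)/def2-SVP in the gas phase is 8.2 kcal/mol higher than counted from the separated molecules. The depth of the complex is no sharp number here: in a double-zeta basis close partners borrow each other's basis functions, and that lowers both the complex and the transition state by a few kcal/mol against the separated molecules.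

The next variable is the method, while the structures stay untouched. Level after level on the same structures (the saddle point and the minima on both sides, from B3LYP-D3(BJ)/def2-SVP), the barrier in electronic energy above the separated molecules in the gas phase reads 9.7 kcal/mol at B3LYP-D3(BJ)/def2-SVP, 7.8 kcal/mol at B3LYP-D3(BJ)/6-31G(d), 13.3 kcal/mol at B3LYP-D3(BJ)/def2-TZVP, 15.5 kcal/mol at ωB97X-D/6-311+G(d,p) and 15.0 kcal/mol at ωB97M-V/def2-TZVP. Each of these values can also be set against the level that produced the geometries. In one comparison, from B3LYP-D3(BJ)/def2-SVP to B3LYP-D3(BJ)/6-31G(d)//B3LYP-D3(BJ)/def2-SVP the barrier, counted from the separated molecules, falls by 1.9 kcal/mol; both barriers are in electronic energy in the gas phase. In another, from B3LYP-D3(BJ)/def2-SVP to B3LYP-D3(BJ)/def2-TZVP//B3LYP-D3(BJ)/def2-SVP the barrier, counted from the separated molecules, rises by 3.6 kcal/mol; both barriers are in electronic energy in the gas phase. In a third, from B3LYP-D3(BJ)/def2-SVP to ωB97X-D/6-311+G(d,p)//B3LYP-D3(BJ)/def2-SVP the barrier, counted from the separated molecules, rises by 5.8 kcal/mol; both barriers are in electronic energy in the gas phase.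

The final variable is the surrounding medium, treated with two continuum models for each of two solvents. At B3LYP-D3(BJ)/def2-SVP, in electronic energy, a conductor-like polarizable continuum model of acetonitrile in place of the gas phase raises the barrier, counted from the separated molecules, by 1.8 kcal/mol. At B3LYP-D3(BJ)/def2-SVP, in electronic energy, the SMD (solvation model based on density) continuum model of acetonitrile in place of the gas phase raises the barrier, counted from the separated molecules, by 1.6 kcal/mol. At B3LYP-D3(BJ)/def2-SVP, in electronic energy, a conductor-like polarizable continuum model of toluene in place of the gas phase moves the barrier, counted from the separated molecules, by 1.0 kcal/mol: the two values count as about the same. At B3LYP-D3(BJ)/def2-SVP, in electronic energy, the SMD (solvation model based on density) continuum model of toluene in place of the gas phase raises the barrier, counted from the separated molecules, by 1.6 kcal/mol.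

Where does the path end? It ends at the ring `CCS[C@@H]1CON=C1c1cccs1`. The step shows a -35.6 kcal/mol reaction energy at B3LYP-D3(BJ)/def2-SVP in the gas phase, in electronic energy, between the minima at the two ends of the path. It also shows a -44.2 kcal/mol reaction energy at ωB97M-V/def2-TZVP//B3LYP-D3(BJ)/def2-SVP in the gas phase, in electronic energy, between the minima at the two ends of the path.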